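`CO[B:8](OC)[C@H:9]1[CH:7]=[CH:5][CH:2]=[C:1]1c1ccncc1>>CO[B:8](OC)[C@@H:7]1[CH:9]=[C:1](c2ccncc2)[CH:2]=[CH:5]1`

`COC[C:1]1=[CH:2][CH:5]=[CH:7][C@H:9]1[B:8](OC)OC>>COC[C:1]1=[CH:9][C@H:7]([B:8](OC)OC)[CH:5]=[CH:2]1`

As drawn, from left to right, either reaction is a [1,5]-sigmatropic shift of a boryl group around a cyclopentadiene ring.

The single change between the two structures is the group on C1: the 4-pyridyl member has a pyridine ring there, bonded through the carbon opposite its nitrogen, and the methoxymethyl member has a methylene carbon carrying a methoxy group. Everything else in the two starting molecules is shared. Each has a ring of five carbons, C1, C2, C5, C7 and C9, with C2-C1 and C7-C5 drawn as double bonds. C9 is the ring carbon outside both double bonds; it bears a hydrogen and the boron atom B8, and B8 carries two methoxy groups. In both reactions, B8-C7 forms and B8-C9 breaks, which moves the boron from C9 to its ring neighbour C7. In the ring, C9-C1 rises to a double bond, C5-C2 rises to a double bond, C7-C5 drops to a single bond and C2-C1 drops to a single bond. The changed group sits next to C9, the carbon that gives up the boron, and C9 stands between C1 and C7, the carbon that takes it. C1 itself makes and breaks no bond to boron. Each product is an isomer of its reactant: B8 and a hydrogen are on C7, and C9 is a double-bonded ring carbon bearing a hydrogen, with the group still on C1.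

Both members' barriers are counted from the reactant at its lowest located minimum; both levels are asked on one set of geometries, optimised at B3LYP-D3(BJ)/def2-SVP; the numbers compared are electronic energies in the gas phase; at 1.0 kcal/mol or less a gap counts as too close to call.

The barriers at M06-2X/def2-TZVP are 13.0 kcal/mol for the 4-pyridyl member and 15.4 kcal/mol for the methoxymethyl member; the 4-pyridyl member's is the lower by 2.4 kcal/mol.

At ωB97M-V/def2-TZVP one finds a barrier of 14.4 kcal/mol for the 4-pyridyl member and of 16.9 kcal/mol for the methoxymethyl member; the gap is 2.5 kcal/mol, and the lower barrier is the 4-pyridyl member's.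

The change from M06-2X/def2-TZVP to ωB97M-V/def2-TZVP moves the 4-pyridyl member's barrier by +1.4 kcal/mol and the methoxymethyl member's by +1.5 kcal/mol; the gap, the methoxymethyl member's barrier less the 4-pyridyl member's, goes from +2.4 kcal/mol to +2.5 kcal/mol: a move of 0.1 kcal/mol.

For the 71 pairs counted in this class, which 53 reactions make up, the same change of level moves a barrier by 0.8 kcal/mol in the median and a pair's gap by 0.2 kcal/mol, sizes without sign; eight of ten gaps move by 0.3 kcal/mol or less; the order that is called at M06-2X/def2-TZVP, in 37 pairs, stands at ωB97M-V/def2-TZVP in 33, is turned round in none and is too close to call in 4; the count holds this pair too.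

For a further pair of this class, the gap at M06-2X/def2-TZVP stands for the gap at ωB97M-V/def2-TZVP, give or take 0.3 kcal/mol in eight cases of ten; a barrier by itself moves by 0.8 kcal/mol in the median, at least twice as far as a gap (0.2 kcal/mol); the 0.3 kcal/mol comes from the spread of the gaps' moves and holds nothing of the error of either level.

Worked on this pair: a move of 0.1 kcal/mol, within the 0.3 kcal/mol that eight of ten keep; the pair's order holds: the 4-pyridyl member has the lower barrier at M06-2X/def2-TZVP and at ωB97M-V/def2-TZVP.

How often such an estimate holds was counted on some computed cases of the class; for further cases it may hold less often.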